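`[Ni:3](<-[P:6](C(C)(C)C)(c1ccccc1-c1ccccc1)C(C)(C)C)([Br:1])[C@@H:2]([CH2:5]c1c(ncnc1N[C@@H](C)c1ccc(NC(C)=O)cc1)CC)C(=O)OC`

The carbon on the nickel, C2, carries a methyl ester, and its neighbour C5 carries a pyrimidine ring with an ethyl group and a secondary amine, whose side chain ends in an acetamide on a benzene ring. The step reads: `[Ni:3](<-[P:6](C(C)(C)C)(c1ccccc1-c1ccccc1)C(C)(C)C)([Br:1])[C@@H:2]([CH2:5]c1c(ncnc1N[C@@H](C)c1ccc(NC(C)=O)cc1)CC)C(=O)OC>>[NiH:3]<-1(<-[P:6](c2c(-c3ccccc3)cccc2)(C(C)(C)C)C(C)(C)C)([Br:1])<-[CH:5](=[CH:2]1C(=O)OC)c1c(ncnc1CC)N[C@@H](C)c1ccc(NC(=O)C)cc1`. At the start Ni3 bears a biphenylyl di-tert-butylphosphine and bromide. What happens here is the loss of a beta hydrogen from a nickel alkyl to the metal. As the drawing has it, Ni3-H5 forms while C5-H5 breaks; C5 joins Ni3 as part of the bound alkene. Behind both energies and geometries stands the neural network potential OrbMol v2. The drawing leaves it out, but at the start H5 and C5 are already held by Ni3, an agostic contact.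

The forecaster had the drawing, the kind of step, the method and a note on the starting form, but no number. The forecaster reasoned that the start already stood far along the path, with the C5-H5 bond weakened, so only a short transfer of H5 was needed and the barrier had to be small. It did not let the barrier vanish, as the ester on C2 made the metal-carbon bond a stabilised, enolate-like link reluctant to slip to side-on contact, and the pyrimidine ring on C5 crowded the forming alkene. The large phosphine squeezed the metal's surroundings too, though it favoured a low-coordinate metal and kept the motion compact, while the weakly donating bromide left the metal electrophilic enough to accept the hydride. It judged the end uphill, as a carbon-hydrogen bond and a stabilised metal-alkyl bond were traded for a metal-hydride bond and the hold on a hindered, electron-poor alkene, with some added strain from the place of the hydride relative to the phosphine. The forecaster concluded that this left a very small reverse barrier and a late saddle point, with the new bond to the metal almost fully formed.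

OrbMol v2 approximates ωB97M-V/def2-TZVPD; a small network taught at this level on like steps corrected its electronic energies. All three points were computed with paired spins, as a singlet. The zero is the first minimum, in gas-phase electronic energy. The path passes through a saddle point 6.7 kcal/mol above the start. The path was followed from one initial conformer. The guess for the barrier, 7.0 kcal/mol, proved 0.3 kcal/mol too high. The second minimum sits 5.4 kcal/mol above the first. On the end minus the start the forecaster offered 5.0 kcal/mol, which is 0.4 kcal/mol too low. In one direction, forward or back, the barrier lies near the error of the method. Zero-point energy is not part of the electronic energies, while a hydrogen moves in this step. With zero-point energy the reverse barrier lies under one kcal/mol.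

How far has H5 moved onto the metal? Before the step Ni3-H5 is 1.66 Å, at the transition state 1.44 Å, after the step 1.44 Å. For Ni3-H5 at the saddle point the guess stood at 1.47 Å, 0.03 Å too long. C5-H5 is 1.21 Å before the step, and Ni3-C5 is 2.19 Å before the step. The saddle-point length of C5-H5 is left out, as the method fixes it less well. The carbon backbone comes next. Ni3-C2 is 1.91 Å before the step and 2.04 Å at the transition state, and C2-C5 passes from 1.48 Å through 1.40 Å at the saddle to 1.36 Å. The other bonds to the metal read as follows. Ni3-P6 is 2.36 Å before the step, 2.25 Å at the saddle point and 2.18 Å after the step, and Ni3-Br1 is 2.31 Å before the step, 2.36 Å at the saddle point and 2.38 Å after the step. The angle P6-Ni3-H5 moves from 90° before the step to 78° at the saddle point and to 69° after the step. Last comes the shape of the end. At the end the two groups on the bound alkene stand on opposite sides of the double bond. At the start C2 stands across Ni3 from P6, at the end the former H5 from Br1; forms with the ligands rearranged were left out. Just this step of the cycle was computed.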